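How does this bridged lactone lose its carbon dioxide, and how high is the pass it has to cross? Let us take it slowly and begin with the drawing: `N#CC[C@H]1C[C@@H:8]2[C:4](=O)[O:9][C@H:6]1[CH:3]=[CH:5]2>>O=[C:4]=[O:9].N#CC[C@H]1C[CH:8]=[CH:5][CH:3]=[CH:6]1`. The carbonyl carbon C4 sits on C8, and the ring oxygen O9 sits on C6, so the lactone bridge spans these two ring carbons. C8 also carries C5, and C6 also carries C3, and the double bond of the reactant lies between C3 and C5. The ring carbon next to C6 bears the cyano group on a methylene link. Two bonds break, C8-C4 and C6-O9. C4 and O9 leave with the carbonyl oxygen as carbon dioxide, `O=[C:4]=[O:9]`, and the ring stays behind as the diene `N#CC[C@@H]1[CH:6]=[CH:3][CH:5]=[CH:8]C1`. In that diene C8-C5 rises to a double bond, C3-C6 rises to a double bond, and C5-C3 drops to a single bond. In the departing molecule O9-C4 gains double-bond character. The step drawn here, read from left to right, is a retro-Diels-Alder loss of carbon dioxide from the bicyclic adduct of a 2-pyrone and an alkene.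

Before any numbers, consider what one would expect from these structures. The forecaster reasoned that both bonds would weaken in one transition state, and that the pi system of the diene would build up with them. The path was thus expected to run in a single stage. The forecaster thought the carbon-oxygen bond the weaker of the two, so C6-O9 should change earlier and C8-C4 should lag slightly. The forecaster judged the loss of carbon dioxide strongly exothermic, so the transition state should be early. The forecaster reasoned that the barrier would be that of a thermal retro-cycloaddition.

To follow the path we need two conventions. Energies are given in electronic energy at B3LYP-D3(BJ)/def2-SVP in the gas phase and a barrier is counted from the minimum at the reactant end of the path, unless something else is named. Also, by bond order is meant the Wiberg bond order in the IAO basis.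

The bonds to watch are C8-C4 and C6-O9. Once 2% of the stretch of the path in which the bonds change lies behind, the electronic energy at B3LYP-D3(BJ)/def2-SVP in the gas phase has come to 9.0 kcal/mol above the minimum at the reactant end of the path; C8-C4 measures 1.53 Å (bond order 0.92), C6-O9 measures 1.62 Å (0.82).

Where does the transition state lie? The transition state is reached at 51% of the stretch of the path in which the bonds change. The blind forecast that the transition state would be early does not hold: early or late is judged here by the bond orders: on average the two breaking bonds have come 54% of their way at the transition state (early under 40%, late over 60%), which makes it central; the place on the way, in per cent of the stretch, is a second measure.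

How high is that pass? The calculation finds a 39.7 kcal/mol barrier at ωB97M-V/def2-TZVP//B3LYP-D3(BJ)/def2-SVP in the gas phase, in electronic energy, above the minimum at the reactant end of the path. Beside it stands a 32.8 kcal/mol barrier at B3LYP-D3(BJ)/def2-SVP in the gas phase, in electronic energy, above the minimum at the reactant end of the path. The blind forecast of 32.0 kcal/mol for the barrier in electronic energy above the minimum at the reactant end of the path at B3LYP-D3(BJ)/def2-SVP in the gas phase proved 0.8 kcal/mol too low, which counts as a hit.

Do the two bonds change together or one after the other? The blind forecast that C6-O9 would change before C8-C4 along the path holds: along the path C8-C4 lags behind C6-O9. In numbers, C6-O9 reaches half of its change at 39% of the stretch of the path in which the bonds change, and C8-C4 reaches half of its change at 59% of that stretch. As for the shape of the path, the blind forecast that the path would run in one stage holds: along the path the bonds change in one stage.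

Now return to C8-C4 and C6-O9 on the far side of the pass. Once 76% of the stretch of the path in which the bonds change lies behind, the electronic energy at B3LYP-D3(BJ)/def2-SVP in the gas phase has come to 23.8 kcal/mol above the minimum at the reactant end of the path; C8-C4 measures 2.10 Å (bond order 0.23), C6-O9 measures 2.34 Å (0.07).

The path goes on beyond the point at 76% of that stretch: the energy there is still 33.6 kcal/mol above the minimum at the product end of the path. The step has a reaction energy of -9.8 kcal/mol at B3LYP-D3(BJ)/def2-SVP in the gas phase, in electronic energy, between the minima at the two ends of the path.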